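Start with the bonds that have to be made and broken in `CC(C)(c1ccoc1)[C:6]#[CH:4].C1CO[BH:9]O1>>CC(C)(c1ccoc1)/[CH:6]=[CH:4]/[B:9]1OCCO1`: C4-B9 forms, C6-H9 forms, and B9-H9 breaks. As drawn, from left to right, this step is a hydroboration of an alkyne by a free monomeric borane, boron and hydrogen adding to one side over four centres. Now look at what the drawing gives you. C4 is the terminal carbon of the alkyne and carries its own hydrogen, while C6 is joined to a carbon bearing two methyl groups and the furan ring. B9 carries H9 and two oxygens of a ring. On the right-hand side, B9 stands on C4, the former H9 stands on C6, and C4-C6 is drawn as a double bond.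

So how high is the barrier of this step? Is that one number, or several? What happens to it when you change the kind of energy, and what happens when you change the level of theory?

Before you can talk about any height, you need a convention: energies are given in electronic energy at ωB97M-V/def2-TZVP//B3LYP-D3(BJ)/def2-SVP in the gas phase and a barrier is counted from the separated molecules, unless something else is named. On that footing, the calculation finds a barrier that comes to 30.0 kcal/mol in electronic energy above the separated molecules at ωB97M-V/def2-TZVP//B3LYP-D3(BJ)/def2-SVP in the gas phase. Keep that as your starting figure and walk through the kinds of energy one at a time.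

Take zero-point energy on board and you have a barrier that comes to 30.1 kcal/mol in electronic energy with zero-point energy above the separated molecules at ωB97M-V/def2-TZVP//B3LYP-D3(BJ)/def2-SVP in the gas phase. What about enthalpy? There you get a barrier that comes to 29.6 kcal/mol in enthalpy above the separated molecules at ωB97M-V/def2-TZVP//B3LYP-D3(BJ)/def2-SVP in the gas phase. And free energy? The computed value is a barrier that comes to 43.0 kcal/mol in free energy (harmonic, 1 atm) above the separated molecules at ωB97M-V/def2-TZVP//B3LYP-D3(BJ)/def2-SVP in the gas phase. Treat the low modes the other way and you arrive at a barrier that comes to 43.4 kcal/mol in free energy (low modes after Grimme, 1 atm) above the separated molecules at ωB97M-V/def2-TZVP//B3LYP-D3(BJ)/def2-SVP in the gas phase.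

One more choice remains. A standard state is the agreed reference concentration of a dissolved species at which its free energy is quoted. Switch to that convention and the harmonic treatment gives a barrier that comes to 41.1 kcal/mol in free energy (harmonic, 1 M) above the separated molecules at ωB97M-V/def2-TZVP//B3LYP-D3(BJ)/def2-SVP in the gas phase. The other treatment of the low modes gives a barrier that comes to 41.5 kcal/mol in free energy (low modes after Grimme, 1 M) above the separated molecules at ωB97M-V/def2-TZVP//B3LYP-D3(BJ)/def2-SVP in the gas phase.

Now return to electronic energy and hold the structures still. On the geometries optimised at B3LYP-D3(BJ)/def2-SVP, the saddle point's and those of the minima on both sides, the barrier in electronic energy above the separated molecules in the gas phase comes to 27.9 kcal/mol at B3LYP-D3(BJ)/def2-SVP, 25.8 kcal/mol at PBE0-D3(BJ)/def2-TZVP, 26.0 kcal/mol at ωB97X-D/def2-SVP, 30.6 kcal/mol at ωB97X-D/def2-TZVP and 30.0 kcal/mol at ωB97M-V/def2-TZVP. How does each level stand against the one that made the geometries? Take them in turn. Set against B3LYP-D3(BJ)/def2-SVP, PBE0-D3(BJ)/def2-TZVP//B3LYP-D3(BJ)/def2-SVP lowers the barrier, counted from the separated molecules, by 2.1 kcal/mol; both barriers are in electronic energy in the gas phase. And the next? Set against B3LYP-D3(BJ)/def2-SVP, ωB97X-D/def2-SVP//B3LYP-D3(BJ)/def2-SVP lowers the barrier, counted from the separated molecules, by 1.9 kcal/mol; both barriers are in electronic energy in the gas phase. And the third? Set against B3LYP-D3(BJ)/def2-SVP, ωB97X-D/def2-TZVP//B3LYP-D3(BJ)/def2-SVP raises the barrier, counted from the separated molecules, by 2.7 kcal/mol; both barriers are in electronic energy in the gas phase.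

Where does the step lead? The geometry's own level reports a reaction energy that comes to -47.8 kcal/mol in electronic energy between the minima at the two ends of the path at B3LYP-D3(BJ)/def2-SVP in the gas phase. The step has a reaction energy that comes to -46.0 kcal/mol in electronic energy between the minima at the two ends of the path at ωB97M-V/def2-TZVP//B3LYP-D3(BJ)/def2-SVP in the gas phase.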